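What sits on and next to the reacting atoms of `[H]/N=[CH:2]/[O:1]N/[N:5]=[N:7]\C>>[H]/N=[CH:2]/[N+:5](N[O-:1])=[N:7]/C`? C2 carries one hydrogen and a double bond to a terminal nitrogen with a hydrogen of its own, O1 links C2 to a nitrogen bearing one hydrogen, and that nitrogen is the neighbour of N5, whose double bond runs to N7, the atom that bears the methyl group.

The class of this step gathers steps that start from one molecule, drawn from two public data sets and recomputed alike, in each of which, as here, a carbon-nitrogen bond forms and a carbon-oxygen bond breaks. Of a structure only the changing bonds, and which of them have an atom in common, decide on membership; 10 non-hydrogen atoms is the largest member's size.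

What kind of molecule is the reactant? It is an uncharged open chain of seven non-hydrogen atoms: terminal nitrogen, C2, O1, three nitrogens in a row ending in N7, methyl carbon.

Which bonds change between the labelled atoms? C2-O1 breaks and C2-N5 forms in the same step. One nitrogen stands between O1 and N5 in the chain, and C2 passes from the one atom to the other, taking its hydrogen and its doubly bonded nitrogen with it.

What is new in the product? C2 now sits on N5, which bears a formal positive charge and has three neighbours: C2, N7 and the nitrogen with one hydrogen. O1 is now a terminal atom on that nitrogen and bears a formal negative charge.

On geometries from B3LYP-D3(BJ)/def2-SVP throughout: electronic energies in the gas phase, with barriers from the minimum at the reactant end of the path.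

From B3LYP/def2-SVP to B3LYP-D3(BJ)/def2-SVP this step's barrier goes from 49.1 kcal/mol to 48.4 kcal/mol: by -0.7 kcal/mol. That move has a median of -0.8 kcal/mol in its class (120 steps computed alike) and runs from -1.8 kcal/mol to -0.2 kcal/mol in eight of ten: this step lies inside that span. A median move of -0.8 kcal/mol is less than the scatter around it: the allowance counts for more than the median; take the barrier at B3LYP/def2-SVP of a next step computed alike and add the median of its class; the barrier at B3LYP-D3(BJ)/def2-SVP should lie within 1.0 kcal/mol of that: of the steps counted, eight of ten or more bear that out. This step's own barriers, 49.1 kcal/mol at B3LYP/def2-SVP and 48.4 kcal/mol at B3LYP-D3(BJ)/def2-SVP, differ by 0.7 kcal/mol; the class's median added gives a sum of 48.3 kcal/mol, 0.1 kcal/mol away: within the allowance. This step is one of the 120 steps counted.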